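`[CH:9]#[N+:2][NH-:4].CC[C:3]#[C:7]C(=O)OC`

Two new bonds have to be made here: C9-C7 forms and N4-C3 forms. No bond of the drawn structures is cut outright. The three-atom partner `[CH:9]#[N+:2][NH-:4]` carries C9 at one end and N4 at the other, with N2 in the middle bearing the formal positive charge and N4 the negative one. The alkyne `CC[C:3]#[C:7]C(=O)OC` has the ethyl group on C3 and the methyl ester group on C7. So the carbon end of the three-atom unit goes to the ester-bearing carbon, and the nitrogen end goes to the ethyl-bearing carbon. As drawn, the triple bond C9-N2 and the triple bond C7-C3 both give up their extra bonding on the way to `CC[c:3]1[nH:4][n:2][cH:9][c:7]1C(=O)OC`, a ring of five atoms with the N-H next to the ethyl-bearing carbon.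

At the saddle point the reacting atoms C9, N2, N4, C3 and C7 form a ring of five atoms. That structure, and the minima on both sides of it, were optimised at B3LYP-D3(BJ)/def2-SVP; each other level named below is a single point on those same structures.

What does a chemist want to know from this? How high is the climb to the saddle point, and how does the number differ from one level to another on the same structures?

A word on conventions comes before any energy: what follows is electronic energy at B3LYP-D3(BJ)/def2-SVP in the gas phase wherever nothing else is named, with each barrier counted from the separated molecules. For the climb the calculation gives a barrier of 3.7 kcal/mol in electronic energy above the separated molecules at B3LYP-D3(BJ)/def2-SVP in the gas phase. The ring product comes with a -117.1 kcal/mol reaction energy in electronic energy between the separate, relaxed molecules of the two sides at B3LYP-D3(BJ)/def2-SVP in the gas phase.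

Next the same method with the other basis set. Here the result is a barrier of 2.6 kcal/mol in electronic energy above the separated molecules at B3LYP-D3(BJ)/6-31G(d)//B3LYP-D3(BJ)/def2-SVP in the gas phase. Set against the geometry's own level, in electronic energy in the gas phase, the change from B3LYP-D3(BJ)/def2-SVP to B3LYP-D3(BJ)/6-31G(d)//B3LYP-D3(BJ)/def2-SVP lowers the barrier, counted from the separated molecules, by 1.1 kcal/mol. For the whole reaction this level has a -117.5 kcal/mol reaction energy in electronic energy between the separate, relaxed molecules of the two sides at B3LYP-D3(BJ)/6-31G(d)//B3LYP-D3(BJ)/def2-SVP in the gas phase.

Then the third level in the set. The single points yield a barrier of 6.2 kcal/mol in electronic energy above the separated molecules at ωB97M-V/def2-TZVP//B3LYP-D3(BJ)/def2-SVP in the gas phase, and the reaction as a whole shows a -118.4 kcal/mol reaction energy in electronic energy between the separate, relaxed molecules of the two sides at ωB97M-V/def2-TZVP//B3LYP-D3(BJ)/def2-SVP in the gas phase. As for the difference from the starting level, in electronic energy in the gas phase, the change from B3LYP-D3(BJ)/def2-SVP to ωB97M-V/def2-TZVP//B3LYP-D3(BJ)/def2-SVP raises the barrier, counted from the separated molecules, by 2.5 kcal/mol.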